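The bonds to make and break in `CCC/[N:6]=[CH:5]/[C:9]1=[C:1]([CH3:7])CCC1>>CCC[NH:6]/[CH:5]=[C:9]1/CCC[C:1]1=[CH2:7]` are H7-N6, which forms, and H7-C7, which breaks. Read the drawing with me. H7 starts on the methyl carbon C7 and ends on the imine nitrogen N6. Is that all that happens? Look at the chain of atoms between them: C7, C1, C9, C5, N6. In the drawn product C7-C1 rises to a double bond and C9-C5 rises to a double bond, while C1-C9 drops to a single bond and C5-N6 drops to a single bond. You are moving a hydrogen from one end of that chain to the other.

The molecule `CCC/[N:6]=[CH:5]/[C:9]1=[C:1]([CH3:7])CCC1` carries a propyl group on N6. Now change that one group. The second member, `[CH3:7][C:1]1=[C:9](/[CH:5]=[N:6]/C2CCC2)CCC1`, has a cyclobutyl group in its place, and everything else stays as it was. Where does the change sit? Directly on N6, an atom that gains a bond in this step.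

You now have two questions. What does the swap do to the barrier? And what do you find at each transition state? Take the barrier. What follows is electronic energy at ωB97M-V/def2-TZVP on geometries from B3LYP-D3(BJ)/def2-SVP in the gas phase, with each barrier counted from the reactant at its lowest located minimum, wherever nothing else is named. In the calculation, from the cyclobutyl member to the propyl member the barrier in electronic energy above the reactant at its lowest located minimum at ωB97M-V/def2-TZVP//B3LYP-D3(BJ)/def2-SVP in the gas phase goes up by 1.1 kcal/mol, from 33.7 kcal/mol to 34.8 kcal/mol.

Now look at the saddle point of each member. The bond orders are of Wiberg's kind, in the IAO basis, at B3LYP-D3(BJ)/def2-SVP. The group stands on N6. The bond to ask about next is H7-N6, and its partner in the transfer is H7-C7. How far has each come? At the transition state of the cyclobutyl member, H7-C7 and H7-N6 are about equally far along, and H7-C7 and H7-N6 are about equally far along at the transition state of the propyl member. Where does each saddle point lie along the path as a whole? The transition state is central in both members. And how do the two members compare, bond by bond, and in how evenly the bonds change? The two members are about the same in the mean share of their change in bond order that the two forming and breaking bonds have made, the share of its change in bond order that H7-N6 has made, the share of its change in bond order that H7-C7 has made and the synchronicity, all at the transition state.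

Next you ask where the step ends. The reaction energy in electronic energy between the reactant and the product, each at its lowest located minimum at ωB97M-V/def2-TZVP//B3LYP-D3(BJ)/def2-SVP in the gas phase for the cyclobutyl member, 7.9 kcal/mol, and that for the propyl member, 8.6 kcal/mol, are about the same.

One more look, at the method behind the geometries. The cyclobutyl member has a barrier for the cyclobutyl member of 29.4 kcal/mol in electronic energy above the reactant at its lowest located minimum at B3LYP-D3(BJ)/def2-SVP in the gas phase. The propyl member has a barrier for the propyl member of 30.4 kcal/mol in electronic energy above the reactant at its lowest located minimum at B3LYP-D3(BJ)/def2-SVP in the gas phase.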